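On seeing the structures, the forecaster thought of a ring closure in which a diene bearing a methoxy group adds across the carbon-carbon double bond of an unsaturated aldehyde. The drawn reaction is `CO/[CH:8]=[CH:4]/[CH:2]=[CH2:9].O=C/[CH:6]=[CH:5]/C(F)(F)F>>CO[C@H:8]1[CH:4]=[CH:2][CH2:9][C@H:5](C(F)(F)F)[C@H:6]1C=O`. Read off the structures, C9-C5 forms and C8-C6 forms. The methoxy group stands on C8, the trifluoromethyl group on C5 and the aldehyde group on C6, and the product is a six-membered ring. Partner A is `[CH2:9]=[CH:2]/[CH:4]=[CH:8]/OC`, which bears C2, C4, C8 and C9, and partner B is `O=C/[CH:6]=[CH:5]/C(F)(F)F`, which bears C5 and C6.

The forecaster reasoned that the methoxy group would act as a strong donor and would gather the diene's density at the remote end, C9. It reasoned that the aldehyde and the trifluoromethyl group would together draw density out of the other molecule and that C5 would be its most electrophilic carbon. The strongest bonding contact was therefore expected between C9 and C5, and that bond should be the more developed of the two at the saddle point. The forecaster thought that the trifluoromethyl group on C5 would push this distance out somewhat, but that this would not reverse the ordering of the two contacts. The contact between C8 and C6 was expected to trail, since the forecaster judged C6 to be the less electrophilic carbon. With donor and acceptor so well paired, the barrier should be low for a cycloaddition of this kind, though the forecaster thought that the trifluoromethyl group would keep it from being very low. The forecaster argued that both new bonds would still be long and that the diene would be only slightly perturbed, so the transition state was expected to lie early on the path.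

The calculation locates an endo saddle point, in which the aldehyde's carbonyl group is s-cis to the reacting double bond beside it and the reacting atoms form a ring of six atoms, and it shows a single imaginary frequency of 361i cm-1. The geometry comes up for discussion before anything else. The optimised structure has C9-C5 at 2.07 Å at the transition state. On this distance, the forecast of 2.10 Å for C9-C5 came out 0.03 Å too long, which counts as a hit. The other contact appears as C8-C6 at 2.64 Å. The forecast of 2.55 Å for C8-C6 came out 0.09 Å too short, which counts as a hit. At the far end, the relaxed ring has C9-C5 at 1.54 Å at the product end of the path and C8-C6 at 1.54 Å. The motion across the saddle point can be divided between the two contacts: of the stretching of the two forming bonds in the imaginary mode, C9-C5 makes up 90%.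

How far has the bonding come at this point? A convention is needed here: charges are IAO charges and bond orders are Wiberg bond orders in the IAO basis, at B3LYP-D3(BJ)/def2-SVP. By that count, the bond order of C8-C6 at the transition state, 0.16, is smaller than that of C9-C5, 0.47. Set against the product values, C9-C5 has covered 45% of the way to its product bond order at the transition state, and C8-C6 has covered 15% of the way to its product bond order. Within the carbon frame of partner A the computed structure shows C9-C2 with a bond order of 1.43, C2-C4 with a bond order of 1.36 and C4-C8 with a bond order of 1.47, while partner B has C5-C6 with a bond order of 1.40. For the pair of new bonds, the two forming bonds have made 30% of their change in bond order on average. As to where the saddle point lies on the path, the blind forecast that the transition state would be early holds: the transition state is early. The course of the path itself is also described: the path runs in one stage, and along the path C9-C5 changes before C8-C6.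

The flow of charge between the two molecules can be stated as well. Partner A has given up 0.26 e of charge at the transition state. The frontier orbitals of the separate molecules give the setting for this transfer: the gap from the HOMO of partner A to the LUMO of partner B at B3LYP-D3(BJ)/def2-SVP, 3.0 eV, is smaller than the gap from the HOMO of partner B to the LUMO of partner A at B3LYP-D3(BJ)/def2-SVP, 7.2 eV.

The energies remain. Their convention is this: what follows is electronic energy at ωB97M-V/def2-TZVP on geometries from B3LYP-D3(BJ)/def2-SVP in the gas phase wherever nothing else is named, with each barrier counted from the separated molecules. The ring closure ends at a reaction energy in electronic energy between the separate, relaxed molecules of the two sides at ωB97M-V/def2-TZVP//B3LYP-D3(BJ)/def2-SVP in the gas phase that comes to -44.1 kcal/mol. A decomposition is available at the level of the geometries, where the 15.9 kcal/mol of electronic energy to distort partner A, the 13.3 kcal/mol of electronic energy to distort partner B and the electronic interaction energy of -26.0 kcal/mol between them add up to the barrier of 3.2 kcal/mol in electronic energy above the separated molecules at B3LYP-D3(BJ)/def2-SVP in the gas phase. The climb to the saddle point comes out as a barrier of 11.3 kcal/mol in electronic energy above the separated molecules at ωB97M-V/def2-TZVP//B3LYP-D3(BJ)/def2-SVP in the gas phase. For this height, the blind forecast of 12.0 kcal/mol for the barrier in electronic energy above the separated molecules at ωB97M-V/def2-TZVP//B3LYP-D3(BJ)/def2-SVP in the gas phase came out 0.7 kcal/mol too high, which counts as a hit.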